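Look at what sits on the reacting atoms in `C[C:2](=[O:8])[CH-:5][N+:6]#[C:3]c1ncco1>>C[c:2]1[o:8][c:3](-c2ncco2)[n:6][cH:5]1`. C5 carries one hydrogen and the formal negative charge, and it is bonded to C2, the carbonyl carbon of an acetyl group, with O8 as the carbonyl oxygen and a methyl group as the other neighbour of C2. N6 carries the formal positive charge and is triply bonded to C3, and C3 bears an oxazole ring. So the carbonyl oxygen and the carbon holding that ring stand at the two ends of a five-atom chain: O8, C2, C5, N6, C3.

Joining those ends forms C3-O8. C2-O8 drops to a single bond, C3-N6 drops to a double bond, and C5-C2 rises to a double bond. The product carries a new five-membered ring, with the methyl group on C2 and the oxazole substituent on C3. As drawn, from left to right, this step is a ring closure of a C-acyl nitrile ylide to an oxazole.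

The saddle point and the minima on both sides were optimised at B3LYP-D3(BJ)/def2-SVP, and every other level here is a single point on those structures. How high is the barrier to this ring closure? How far does that number differ from level to level? Barriers are counted from the reactant at its lowest located minimum; unless something else is named they are given in electronic energy, in the gas phase, at B3LYP-D3(BJ)/def2-SVP.

On the structures as optimised, the calculation finds a barrier in electronic energy above the reactant at its lowest located minimum at B3LYP-D3(BJ)/def2-SVP in the gas phase that comes to 3.1 kcal/mol. The next level along shows a barrier in electronic energy above the reactant at its lowest located minimum at B3LYP/def2-SVP//B3LYP-D3(BJ)/def2-SVP in the gas phase that comes to 3.3 kcal/mol. Then comes a barrier in electronic energy above the reactant at its lowest located minimum at ωB97X-D/def2-SVP//B3LYP-D3(BJ)/def2-SVP in the gas phase that comes to 3.4 kcal/mol. The list closes with a barrier in electronic energy above the reactant at its lowest located minimum at M06-2X/def2-TZVP//B3LYP-D3(BJ)/def2-SVP in the gas phase that comes to 5.5 kcal/mol.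

Now the far end of the path, the oxazole product. For the whole step there is a -40.5 kcal/mol reaction energy in electronic energy between the separate, relaxed molecules of the two sides at B3LYP-D3(BJ)/def2-SVP in the gas phase. The next level has a -40.8 kcal/mol reaction energy in electronic energy between the separate, relaxed molecules of the two sides at B3LYP/def2-SVP//B3LYP-D3(BJ)/def2-SVP in the gas phase. Then comes a -47.8 kcal/mol reaction energy in electronic energy between the separate, relaxed molecules of the two sides at ωB97X-D/def2-SVP//B3LYP-D3(BJ)/def2-SVP in the gas phase. The list closes with a -47.5 kcal/mol reaction energy in electronic energy between the separate, relaxed molecules of the two sides at M06-2X/def2-TZVP//B3LYP-D3(BJ)/def2-SVP in the gas phase.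

Back to the barrier, with each level held against the one that produced the structures. Start with the dispersion term: at B3LYP-D3(BJ)/def2-SVP, in electronic energy, the D3(BJ) dispersion term moves the barrier, counted from the reactant at its lowest located minimum, by 0.2 kcal/mol, which counts as about the same. Next, set against B3LYP-D3(BJ)/def2-SVP, ωB97X-D/def2-SVP//B3LYP-D3(BJ)/def2-SVP moves the barrier, counted from the reactant at its lowest located minimum, by 0.3 kcal/mol, which counts as about the same, both in electronic energy in the gas phase. Finally, set against B3LYP-D3(BJ)/def2-SVP, M06-2X/def2-TZVP//B3LYP-D3(BJ)/def2-SVP raises the barrier, counted from the reactant at its lowest located minimum, by 2.4 kcal/mol, both in electronic energy in the gas phase.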